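Bonds to make and break, labels as in `[CH2:2]=[O+:3][O-:8].CC[C:4](C)=[CH2:1]>>CC[C@@:4]1(C)[CH2:2][O:3][O:8][CH2:1]1`: C2-C4 and O8-C1 are new on the product side, and no bond breaks as drawn. The step drawn here, read from left to right, is a 1,3-dipolar cycloaddition of a carbonyl oxide to an alkene. Left side, the carbonyl oxide: C2 is a methylene carbon with two hydrogens, double-bonded to O3; O3 carries the formal positive charge and is singly bonded to O8, which carries the formal negative charge. Next to it, the alkene: a methylene end, C1, double-bonded to C4, and C4 carries a methyl group and an ethyl group. Right side, one neutral molecule: a five-membered ring of three carbons and two adjacent oxygens. C2-O3 drops to a single bond, and C4-C1 drops to a single bond. Both formal charges are gone. C4 is now bonded to four carbons, and the product is drawn with a stereo mark at C4 that arises only from the atom labels: C4 is not a stereocentre. A reaction energy is the difference between the separate, relaxed molecules of the two sides; both levels are run on one set of geometries, from B3LYP-D3(BJ)/def2-SVP; the comparison is of electronic energies in the gas phase. For this step the calculation gives a reaction energy of -64.9 kcal/mol at B3LYP-D3(BJ)/def2-SVP and of -58.0 kcal/mol at B3LYP-D3(BJ)/def2-TZVP, a shift of +6.9 kcal/mol. Over 241 counted steps of this class, the median shift is +7.1 kcal/mol, with eight of ten between +6.5 kcal/mol and +8.1 kcal/mol; this step is among those counted and lies inside that span. For a further step in this class, the class's rule gives its reaction energy at B3LYP-D3(BJ)/def2-TZVP as the one at B3LYP-D3(BJ)/def2-SVP plus 7.1 kcal/mol; the margin is 1.0 kcal/mol, as far as that span reaches from the median; it is the shift's spread that the margin measures: how near either level comes to the true value is another matter. For this step the rule yields -64.9 kcal/mol plus 7.1 kcal/mol, that is -57.8 kcal/mol; the calculation at B3LYP-D3(BJ)/def2-TZVP has -58.0 kcal/mol; 0.2 kcal/mol apart, inside the margin. On the same geometries the more reliable ωB97M-V/def2-TZVP gives this step a reaction energy of -68.5 kcal/mol.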